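`CC(=O)[C:3]#[N+:9][O-:4].C/[CH:5]=[CH:2]\C#N`

An acetyl group sits on C3, and the two alkene carbons carry a methyl group on C5 and a cyano group on C2, each of those two carbons also holding one hydrogen. C3 has no hydrogen: its neighbours are the acetyl carbonyl carbon and N9. The whole step as drawn: `CC(=O)[C:3]#[N+:9][O-:4].C/[CH:5]=[CH:2]\C#N>>CC(=O)[C:3]1=[N:9][O:4][C@H:2](C#N)[C@@H:5]1C`.

One molecule, `CC(=O)[C:3]#[N+:9][O-:4]`, is a nitrile oxide: a chain of C3, N9 and O4, with a triple bond between C3 and N9, a single bond between N9 and O4, a formal plus charge on N9 and a formal minus charge on O4. The other, `C/[CH:5]=[CH:2]\C#N`, is a (Z) alkene: C5 and C2 are joined by a double bond, with the methyl and cyano groups drawn on the same side of it.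

Two bonds form in this step, and each joins one molecule to the other. C3-C5 forms between the carbon end of the chain and the methyl-bearing alkene carbon. O4-C2 forms between the oxygen end of the chain and the cyano-bearing alkene carbon. In the same step C3-N9 drops to a double bond and C5-C2 drops to a single bond. N9-O4 is drawn single on both sides, and the product carries no formal charges.

The product, `CC(=O)C1=NO[C@H](C#N)[C@@H]1C`, has a five-membered ring. Going round it in `CC(=O)[C:3]1=[N:9][O:4][C@H:2](C#N)[C@@H:5]1C`: C3, N9, O4, C2, C5, and back to C3. The acetyl group stays on C3, now a ring carbon double-bonded to N9 and joined to C5. The cyano group stays on C2, which is bonded to the ring oxygen O4. The methyl group stays on C5, which lies between C2 and C3. C2 and C5, each with its hydrogen, are drawn as stereocentres.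

This reaction's class has a card, which rests on 43 reactions of our own computing; each is, as drawn, a 1,3-dipolar cycloaddition of a nitrile oxide to an alkene, and has a path that joins its two ends; all of them pair a nitrile oxide with a (Z)-1,2-disubstituted alkene, and vary in the group on the nitrile oxide's carbon and in the (Z) group across the double bond from the methyl group. At ωB97M-V/def2-TZVP//B3LYP-D3(BJ)/def2-SVP in the gas phase, all energies are electronic; a barrier counts from the separated molecules. On the card the middle eight tenths of the barriers run from 7.0 kcal/mol to 14.9 kcal/mol, around a median of 10.3 kcal/mol. The card's test on itself: each member is left out in turn and given the median of the others; the mean absolute error is 2.7 kcal/mol, and 37% of the estimates lie within two kcal/mol. Left out in its turn, this reaction is given 10.2 kcal/mol. The calculation gives a barrier of 12.2 kcal/mol. That lies inside the span of the card's middle eight tenths. The estimate came out 2.0 kcal/mol too low, a miss smaller than the card's mean error of 2.7 kcal/mol. At the saddle point, C3-C5: between 2.18 Å and 2.34 Å in eight of ten of the card's reactions, 2.25 Å by the card's estimate, 2.13 Å in the calculation; O4-C2: between 2.32 Å and 2.65 Å in eight of ten of the card's reactions, 2.47 Å by the card's estimate, 2.51 Å in the calculation. By how far its bonds have changed, this is an early transition state.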